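`[H]/N=[C:5](\C/[C:8](C)=[N:2]\[H])[O:1]C`

Four atoms make up the ring in which everything changes: C5, C8, N2 and O1. The step is `[H]/N=[C:5](\C/[C:8](C)=[N:2]\[H])[O:1]C>>[H]/N=[C:5]1\C[C:8]1(C)[NH:2][O:1]C`. What can be read off the drawing? In the reactant `[H]/N=[C:5](\C/[C:8](C)=[N:2]\[H])[O:1]C`, C5 carries an imine nitrogen and the methoxy oxygen O1. C8 carries a methyl group and is doubly bonded to N2, which holds one hydrogen. A single methylene carbon sits between C5 and C8. In the product `[H]/N=[C:5]1\C[C:8]1(C)[NH:2][O:1]C`, C5-C8 forms and closes a three-membered carbon ring with that methylene. O1-N2 forms, so the methoxy group now hangs on nitrogen. C5-O1 breaks. C8-N2 drops to a single bond.

What has to be known about the saddle point? The distances come before anything else. How close are the atoms that must bond, and how wide is the gap that opens? The calculation gives 1.79 Å for C5-C8 and 1.92 Å for O1-N2 and 2.16 Å for C5-O1 at the transition state.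

Distances alone do not say how much bonding is present. A measure is needed, and it must be named: bond orders are Wiberg bond orders in the IAO basis and charges are IAO charges, at B3LYP-D3(BJ)/def2-SVP on the data set's geometries. How do the two new bonds compare? By this measure, the bond order of C5-C8 at the transition state, 0.49, and that of O1-N2, 0.49, are about the same. What about the bond that goes? The calculation gives a C5-O1 bond order of 0.30 at the transition state. The imine bond across the ring from it shows a C8-N2 bond order of 1.38.

A bond order is one thing; its share of the change between reactant and product is another. Which of the three bonds has come furthest? On the breaking bond, C5-O1 has made 73% of its change in bond order, and at the transition state, C5-O1 is further along than C5-C8. For the two forming bonds, at the transition state, C5-C8 and O1-N2 are about equally far along. How evenly is the change spread across the ring? The calculation gives a synchronicity of 0.88 at the transition state. Does the saddle point look like either side? By the calculation, this is a central transition state.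

With the oxygen held between two atoms, where does the charge sit? The calculation puts -0.45 e on O1 at the transition state and 0.30 e on C5.

Only now does the question of cost arise, and a sceptic asks what kind of energy is meant. Throughout, energies are given in electronic energy at B3LYP-D3/TZVP in the gas phase, unless something else is named, and a barrier is counted from the reactant as the data set optimised it on its own. The RGD1 data set reports no path followed from this saddle point at a DFT level; it assigned the saddle point to this reaction with a trained classifier; the energies, at B3LYP-D3/TZVP, are the set's own, and the bond orders and charges are ours, at B3LYP-D3(BJ)/def2-SVP on the set's geometries.

How high is the climb? The calculation gives a barrier of 115.3 kcal/mol in electronic energy at B3LYP-D3/TZVP in the gas phase (above the reactant as the data set optimised it on its own). How do the two sides compare? It gives a reaction energy of 71.4 kcal/mol in electronic energy at B3LYP-D3/TZVP in the gas phase (between the molecules of the two sides, each as the data set optimised it on its own). And what holds the product against the way back? The calculation gives a reverse barrier of 44.0 kcal/mol in electronic energy at B3LYP-D3/TZVP in the gas phase (above the product as the data set optimised it on its own).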